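In the drawn reaction `CC(=O)OC[C:9](=[C:4]=[O:3])[C:10](C)=[O:8].[CH2:6]=[O:5]>>CC(=O)OC[C:9]1=[C:10](C)[O:8][CH2:6][O:5][C:4]1=[O:3]`, C9 carries an acetoxymethyl group and is joined to C4 and C10. C10 carries a methyl group and O8, and C4 carries O3. The partner is formaldehyde, with C6 and O5. Two bonds form, O8-C6 and C4-O5. C10-C9 rises to a double bond, while O8-C10, C9-C4 and C6-O5 each drop to a single bond. The product holds a six-membered ring. As drawn, from left to right, this step is a [4+2] cycloaddition of an alpha-oxoketene with a carbonyl compound to a 1,3-dioxin-4-one.

What should one expect from these structures? The step would be easy, because the lone pair on O8 and the pi system at C4 should already be aligned. Formaldehyde should help as the smallest carbonyl partner. The two groups on C9 and C10 were thought to be mostly spectators. The forecaster argued that the ketene was high in energy and that two pi bonds would become two sigma bonds. It judged that formaldehyde would give a larger driving force than a ketone.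

How high is the climb? Barriers are counted from the separated molecules; unless something else is named they are given in electronic energy, in the gas phase, at ωB97M-V/def2-TZVP//B3LYP-D3(BJ)/def2-SVP. The calculation gives a barrier of 7.0 kcal/mol in electronic energy above the separated molecules at ωB97M-V/def2-TZVP//B3LYP-D3(BJ)/def2-SVP in the gas phase. As to that height, the blind forecast of 10.0 kcal/mol for the barrier in electronic energy above the separated molecules at ωB97M-V/def2-TZVP//B3LYP-D3(BJ)/def2-SVP in the gas phase was 3.0 kcal/mol too high.

What happens when the kind of energy is varied? The first correction brings a barrier of 9.3 kcal/mol in electronic energy with zero-point energy above the separated molecules at ωB97M-V/def2-TZVP//B3LYP-D3(BJ)/def2-SVP in the gas phase. Next stands a barrier of 8.2 kcal/mol in enthalpy above the separated molecules at ωB97M-V/def2-TZVP//B3LYP-D3(BJ)/def2-SVP in the gas phase. The free energy of activation is the gap in free energy between the saddle point and its starting point, the quantity that enters a rate constant. The calculation then arrives at a barrier of 21.0 kcal/mol in free energy (harmonic, 1 atm) above the separated molecules at ωB97M-V/def2-TZVP//B3LYP-D3(BJ)/def2-SVP in the gas phase. The low modes give a barrier of 21.2 kcal/mol in free energy (low modes after Grimme, 1 atm) above the separated molecules at ωB97M-V/def2-TZVP//B3LYP-D3(BJ)/def2-SVP in the gas phase. The standard state gives a barrier of 19.1 kcal/mol in free energy (harmonic, 1 M) above the separated molecules at ωB97M-V/def2-TZVP//B3LYP-D3(BJ)/def2-SVP in the gas phase. With both treatments in place there is a barrier of 19.3 kcal/mol in free energy (low modes after Grimme, 1 M) above the separated molecules at ωB97M-V/def2-TZVP//B3LYP-D3(BJ)/def2-SVP in the gas phase.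

What does the level of theory do? The barrier in electronic energy above the separated molecules in the gas phase, always with the saddle point and the minima on both sides as optimised at B3LYP-D3(BJ)/def2-SVP, comes to 2.7 kcal/mol at B3LYP-D3(BJ)/def2-SVP, 8.0 kcal/mol at M06-2X/6-311+G(d,p), 5.1 kcal/mol at ωB97X-D/def2-SVP, 8.4 kcal/mol at ωB97X-D/def2-TZVP and 7.0 kcal/mol at ωB97M-V/def2-TZVP. Taken one by one, set against B3LYP-D3(BJ)/def2-SVP, ωB97X-D/def2-SVP//B3LYP-D3(BJ)/def2-SVP raises the barrier, counted from the separated molecules, by 2.4 kcal/mol, both in electronic energy in the gas phase. In the same comparison, set against B3LYP-D3(BJ)/def2-SVP, ωB97X-D/def2-TZVP//B3LYP-D3(BJ)/def2-SVP raises the barrier, counted from the separated molecules, by 5.7 kcal/mol, both in electronic energy in the gas phase. Likewise, set against B3LYP-D3(BJ)/def2-SVP, M06-2X/6-311+G(d,p)//B3LYP-D3(BJ)/def2-SVP raises the barrier, counted from the separated molecules, by 5.3 kcal/mol, both in electronic energy in the gas phase.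

Where does the step lead? The path closes with a reaction energy in electronic energy between the minima at the two ends of the path at ωB97M-V/def2-TZVP//B3LYP-D3(BJ)/def2-SVP in the gas phase that comes to -32.5 kcal/mol. The same path also has a reaction energy in electronic energy between the minima at the two ends of the path at B3LYP-D3(BJ)/def2-SVP in the gas phase that comes to -32.8 kcal/mol. The separated molecules have a reaction energy in electronic energy between the separate, relaxed molecules of the two sides at ωB97M-V/def2-TZVP//B3LYP-D3(BJ)/def2-SVP in the gas phase that comes to -35.1 kcal/mol. The blind forecast of -30.0 kcal/mol for the reaction energy in electronic energy between the separate, relaxed molecules of the two sides at ωB97M-V/def2-TZVP//B3LYP-D3(BJ)/def2-SVP in the gas phase was 5.1 kcal/mol too high.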